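The forecaster could see the two drawn structures, the list of bonds that change, and the method to be used. It could see no energy, no distance and no bond order from the calculation. The step is `C/[CH:1]=[C:5](\N)[C@H:9](C)[CH:4]=O>>C[C@H:1]([CH:4]=O)/[C:5](N)=[CH:9]\C`. In the reactant `C/[CH:1]=[C:5](\N)[C@H:9](C)[CH:4]=O` the formyl carbon C4 is bonded to C9, and C9 is bonded to C5, the carbon that bears the amino group. In the product `C/[CH:9]=[C:5](/N)[C@H:1](C)[CH:4]=O` the formyl carbon is bonded to C1. Between the two pictures C9-C4 breaks and C4-C1 forms. C5-C1 drops to a single bond. C9-C5 rises to a double bond. The reacting atoms C1, C5, C9 and C4 make a ring of four.

The forecaster reasoned that reactant and product are near twins in constitution, so that neither side should pull the transition state toward itself. It expected the formyl carbon to bridge both ends of the three-carbon unit at once. The forecaster judged carbon to be a poor migrating group for a shift of this kind, and it thought that the small ring would add to the cost. It expected the carbonyl group to help by taking up electron density, which should keep the barrier under that of a plain alkyl shift. The forecaster held that the amino group on the middle carbon could soften the three-carbon unit, but that it could give no direct help to charge at the two ends. From this it guessed a barrier, a central transition state, and two partial bonds that should be long and equal.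

Now to what the calculation gives at the saddle point, geometry first. It shows lengths of 1.83 Å for C4-C1 and 1.85 Å for C9-C4 at the transition state. A word on the bookkeeping of bonds: the bond orders are of Wiberg's kind, in the IAO basis and the charges are IAO charges, at B3LYP-D3(BJ)/def2-SVP on the data set's geometries. The formyl carbon holds a C4-C1 bond order of 0.60 at the transition state and a C9-C4 bond order of 0.59. The three-carbon unit shows a C9-C5 bond order of 1.14 and a C5-C1 bond order of 1.15. On how far each partial bond has come: C4-C1 has made 62% of its change in bond order, and C9-C4 has made 40% of its change in bond order. For the pair, on average the two forming and breaking bonds stand at 51% of their change in bond order. The charges come out as 0.21 e on C4, -0.21 e on C9 and -0.21 e on C1.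

Next the energies, and a note on how they are counted: what follows is electronic energy at B3LYP-D3/TZVP in the gas phase wherever nothing else is named, with each barrier counted from the reactant as the data set optimised it on its own. The energies are the RGD1 data set's own, at B3LYP-D3/TZVP; the set assigned the saddle point to this reaction with a trained classifier and reports no path followed from it at a DFT level; bond orders and charges are ours, at B3LYP-D3(BJ)/def2-SVP on the data set's geometries. For the forward direction the calculation gives a 45.2 kcal/mol barrier in electronic energy at B3LYP-D3/TZVP in the gas phase (above the reactant as the data set optimised it on its own). The two sides are set apart by a reaction energy of -1.9 kcal/mol in electronic energy at B3LYP-D3/TZVP in the gas phase (between the molecules of the two sides, each as the data set optimised it on its own). For the way back the calculation gives a 47.1 kcal/mol reverse barrier in electronic energy at B3LYP-D3/TZVP in the gas phase (above the product as the data set optimised it on its own).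

That leaves the guesses, one by one. On the height of the barrier, the blind forecast of 36.0 kcal/mol for the barrier in electronic energy at B3LYP-D3/TZVP in the gas phase (above the reactant as the data set optimised it on its own) came out 9.2 kcal/mol too low. On the forming bond, the blind forecast of 2.15 Å for C4-C1 at the transition state came out 0.32 Å too long. On the breaking bond, the forecast of 2.15 Å for C9-C4 came out 0.30 Å too long. On where the saddle point stands between the two sides, the blind forecast that the transition state would be central holds: this is a central transition state.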